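I read the drawing before anything else: `C=C[N:8]=[N+:9]=[N-:4].CC(C)/[CH:1]=[CH:7]/C>>C=C[N:8]1[N:9]=[N:4][C@@H:1](C(C)C)[C@@H:7]1C`. C1 carries the isopropyl group. C7 carries a methyl group. These two carbons share a trans double bond. N8 carries the vinyl group. N9 is the middle nitrogen of the azide, and N4 is its bare end.

Now I pair the ends. N8-C7 forms. N4-C1 forms. C7-C1 drops to a single bond, and N8-N9 drops to a single bond. The product has a five-membered ring. The step drawn here, read from left to right, is a 1,3-dipolar cycloaddition of an azide to an alkene.

How hard should this be? The forecaster reasoned that neither partner carried a strongly polarizing substituent. It expected the vinyl group to do little to help. The forecaster judged that the substituents would burden both forming bonds, especially at C1. It expected a sluggish addition.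

What about the far end of the step? The forecaster expected a clearly downhill reaction. It reasoned that two pi bonds would be traded for two sigma bonds and that the azide would lose its high-energy cumulated arrangement. It thought that the neighbouring isopropyl and methyl groups would take back some of that gain. It expected a loss of vinyl conjugation to take back some as well, but that premise was mistaken, since the vinyl group stays conjugated with the lone pair of N8 in the product.

I commit to one convention before I quote anything. Unless something else is named, barriers are counted from the separated molecules and given in electronic energy, in the gas phase, at ωB97M-V/def2-TZVP//B3LYP-D3(BJ)/def2-SVP. For the climb, I take a 21.2 kcal/mol barrier at ωB97M-V/def2-TZVP//B3LYP-D3(BJ)/def2-SVP in the gas phase, in electronic energy, above the separated molecules. The blind forecast of 26.0 kcal/mol for the barrier in electronic energy above the separated molecules at ωB97M-V/def2-TZVP//B3LYP-D3(BJ)/def2-SVP in the gas phase lies 4.8 kcal/mol over the calculated value.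

Next I leave the structures alone and change only the method. Keeping the structures of the saddle point and of the minima on both sides as B3LYP-D3(BJ)/def2-SVP gave them, the barrier in electronic energy above the separated molecules in the gas phase is 14.2 kcal/mol at B3LYP-D3(BJ)/def2-SVP, 20.7 kcal/mol at B3LYP/6-31G(d), 18.3 kcal/mol at B3LYP-D3(BJ)/def2-TZVP, 18.9 kcal/mol at ωB97X-D/def2-SVP and 21.2 kcal/mol at ωB97M-V/def2-TZVP. I go through the shifts one at a time. From B3LYP-D3(BJ)/def2-SVP to B3LYP/6-31G(d)//B3LYP-D3(BJ)/def2-SVP the barrier, counted from the separated molecules, rises by 6.5 kcal/mol; both barriers are in electronic energy in the gas phase. Then I turn to the larger basis. From B3LYP-D3(BJ)/def2-SVP to B3LYP-D3(BJ)/def2-TZVP//B3LYP-D3(BJ)/def2-SVP the barrier, counted from the separated molecules, rises by 4.1 kcal/mol; both barriers are in electronic energy in the gas phase. One functional remains. From B3LYP-D3(BJ)/def2-SVP to ωB97X-D/def2-SVP//B3LYP-D3(BJ)/def2-SVP the barrier, counted from the separated molecules, rises by 4.7 kcal/mol; both barriers are in electronic energy in the gas phase.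

Now I follow the step to where it leads. The path ends at a reaction energy of -28.3 kcal/mol at ωB97M-V/def2-TZVP//B3LYP-D3(BJ)/def2-SVP in the gas phase, in electronic energy, between the minima at the two ends of the path. I also note a reaction energy of -24.3 kcal/mol at B3LYP-D3(BJ)/def2-SVP in the gas phase, in electronic energy, between the minima at the two ends of the path. The calculation has a reaction energy of -35.0 kcal/mol at ωB97M-V/def2-TZVP//B3LYP-D3(BJ)/def2-SVP in the gas phase, in electronic energy, between the separate, relaxed molecules of the two sides. The blind forecast of -30.0 kcal/mol for the reaction energy in electronic energy between the separate, relaxed molecules of the two sides at ωB97M-V/def2-TZVP//B3LYP-D3(BJ)/def2-SVP in the gas phase lies 5.0 kcal/mol over the calculated value.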